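Which bonds change in the step `C[Si](C)(C)C/[C:3](=[CH:5]/[CH:4]=[CH2:9])[CH:6]=[CH2:2]>>C[Si](C)(C)C[C:3]1=[CH:6][CH2:2][CH2:9][CH:4]=[CH:5]1`, and what barrier does the calculation give for it?

One new sigma bond has to be made, C9-C2, and the drawn structures show no bond that breaks outright; five further bonds change their order. C6-C2, C5-C3 and C9-C4 are the double bonds of the reactant `[CH2:9]=[CH:4]/[CH:5]=[C:3](\[CH:6]=[CH2:2])C[Si](C)(C)C`, and each of them drops to a single bond. C3-C6 and C4-C5 are the single bonds between those double bonds, and each of them rises to a double bond. Read along the chain, the reactant is a hexatriene: C2, C6, C3, C5, C4 and C9 are linked in that sequence, with double and single bonds alternating and a methylene group at either end, C2 and C9. Across the double bond C5-C3, C4 and C6 stand on the same side as drawn, and the trimethylsilylmethyl group on C3 stands opposite C4. So the chain ends C2 and C9 are the atoms that a ring closure joins. The bookkeeping takes three arrows along the chain: the pi pair of C9-C4 moves into C4-C5, that of C5-C3 into C3-C6, and that of C6-C2 into the new bond C9-C2. That makes the step an electrocyclic ring closure. The product `C[Si](C)(C)C[C:3]1=[CH:6][CH2:2][CH2:9][CH:4]=[CH:5]1` is a six-membered carbocycle, a cyclohexadiene with two conjugated double bonds. Its double bonds are C3-C6 and C4-C5, and C5-C3 joins them. Every hydrogen stays on its carbon, and the silicon-bearing group stays on C3. The step is thus an isomerisation: reactant and product hold the same atoms.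

Each number in a solvent rests on single points at the gas-phase geometries, in electronic energy at B3LYP-D3(BJ)/def2-SVP, and is set against the gas phase; the barrier is counted from the minimum at the reactant end of the path; up to 0.5 kcal/mol counts as about the same. For this ring closure the calculation finds a barrier of 19.1 kcal/mol in the gas phase. In the conductor-like model acetonitrile lowers the barrier by 0.1 kcal/mol and toluene lowers it by 0.1 kcal/mol: both count as about the same as in the gas phase. The silicon atom is joined to C3 through one methylene carbon. In SMD acetonitrile lowers the barrier by 0.5 kcal/mol and toluene lowers it by 0.4 kcal/mol: both count as about the same as in the gas phase. Which of the two continuum models is used, the conductor-like one or SMD, moves the barrier by no more than 0.5 kcal/mol for either solvent. In the product, C2 and C9 are the ring atoms that bear two hydrogens each. The charges are IAO charges. The labelled atoms are the six chain carbons C2, C3, C4, C5, C6 and C9 as drawn: C9-C2 forms, C4-C5 and C3-C6 rise to double bonds, and C9-C4, C5-C3 and C6-C2 drop to single bonds. Signs aside, the labelled atoms bear about as much charge at the transition state as at the reactant end of the path. Take 100 steps computed alike whose labelled atoms bear about as much charge, signs aside, at the transition state: acetonitrile in the conductor-like model lowers the barrier in 51 of them, leaves it about the same in 33 and raises it in 16; this step is among the 33 with about the same barrier; in SMD acetonitrile leaves this step's barrier about the same.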